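One bond is made and one is broken in `FC(F)[C:4]([O:6][CH2:7][CH:9]=[CH2:3])=[CH2:8]>>FC(F)[C:4](=[O:6])[CH2:8][CH2:3][CH:9]=[CH2:7]`: C8-C3 forms and O6-C7 breaks. Every other change in this step is a change of bond order along the chain of atoms that carries these two bonds.

What does that chain look like in the reactant? In `[CH2:3]=[CH:9][CH2:7][O:6][C:4](=[CH2:8])C(F)F` the oxygen O6 links two carbons, C4 and C7. C4 bears the difluoromethyl group and a double bond to the methylene end C8. C7 is a methylene group joined to C9, and C9 carries a double bond to the methylene end C3. Read along its length, the chain runs C8, C4, O6, C7, C9, C3. O6-C7 is the middle one of its five bonds, and the two atoms that have to bond, C8 and C3, are the ends of the chain.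

Which bonds change their order? On the oxygen side, C4-O6 rises to a double bond and C8-C4 drops to a single bond. On the carbon side, C7-C9 rises to a double bond and C9-C3 drops to a single bond. Each of the two double bonds of the reactant has moved one position along the chain.

What stands at the far end of the step? The product `[CH2:7]=[CH:9][CH2:3][CH2:8][C:4](=[O:6])C(F)F` is a ketone with a terminal double bond. O6 is bound to C4 alone. The three carbons C3, C9 and C7 are bound to O6 through C7 in the reactant and to C8 through C3 in the product. The difluoromethyl group stays on C4 and takes no part in any bond change.

What shape links these two structures? At the saddle point the reacting atoms form a ring of six atoms, in a boat shape.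

How high is that saddle point?

Each number in a solvent rests on single points at the gas-phase geometries, in electronic energy at B3LYP-D3(BJ)/def2-SVP, and is set against the gas phase; the barrier is counted from the minimum at the reactant end of the path; up to 0.5 kcal/mol counts as about the same. The calculation finds a barrier of 27.7 kcal/mol in the gas phase for this step. In the conductor-like model acetonitrile lowers the barrier by 0.8 kcal/mol and toluene lowers it by 0.5 kcal/mol: the second counts as about the same as in the gas phase. In SMD acetonitrile lowers the barrier by 0.9 kcal/mol and toluene lowers it by 0.8 kcal/mol. Which of the two continuum models is used, the conductor-like one or SMD, moves the barrier by no more than 0.5 kcal/mol for either solvent.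

By charge is meant the IAO charge. The labelled atoms are the six chain atoms C3, C4, O6, C7, C8 and C9 as drawn, and at them C8-C3 forms, O6-C7 breaks, C4-O6 and C7-C9 each rise to a double bond, and C8-C4 and C9-C3 each drop to a single bond. The labelled atoms bear 0.15 e more charge, whatever its sign, at the transition state than at the reactant end of the path. Of every 100 steps computed alike whose labelled atoms bear over 0.10 e more charge, signs aside, at the transition state, acetonitrile in the conductor-like model lowers the barrier in 64, leaves it about the same in 20 and raises it in 16: this step is one of the 64 with the lower barrier; in SMD acetonitrile lowers this step's barrier.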